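`C(=C\C(Nc1ccccc1N)=O)/c1ccc(cc1)[C@@H]1[C@H](C[N:5](CC#N)C1)C(=O)Nc1ccc(cc1)Cl.[CH3:7][Cl:8]`

The two bonds at issue, N5-C7 and C7-Cl8, are read from the drawn step `C(=C\C(Nc1ccccc1N)=O)/c1ccc(cc1)[C@@H]1[C@H](C[N:5](CC#N)C1)C(=O)Nc1ccc(cc1)Cl.[CH3:7][Cl:8]>>N#CC[N@+:5]1([CH3:7])C[C@H](C(=O)Nc2ccc(Cl)cc2)[C@@H](c2ccc(/C=C/C(=O)Nc3ccccc3N)cc2)C1.[Cl-:8]`. N5-C7 forms and C7-Cl8 breaks; no other bond on the drawing changes. As drawn, the step is a substitution of halide by a tertiary amine.

In the substrate, the amine, N5 is a member of a five-membered ring. Its three carbon neighbours are the two ring methylene carbons and the methylene carbon of the cyanomethyl group. The amide and aryl substituents of the ring stand on the two ring carbons that are not bonded to N5. The other partner, the chloromethane, offers C7, which carries three hydrogens and Cl8. In the product N5 has four carbon neighbours and a formal positive charge, and Cl8 is chloride.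

Throughout, bond orders (Wiberg) and charges are those of GFN2-xTB. Two questions are open from the drawing alone. How long are the two bonds at the saddle point, and how far has each changed? The chloromethane has a C7-Cl8 separation of 1.78 Å in the path's first minimum, and the product has N5-C7 measuring 1.49 Å in the path's last minimum. The calculation finds lengths of 1.84 Å for N5-C7 and 2.40 Å for C7-Cl8 at the transition state. These lengths come with an N5-C7 bond order of 0.49 and a C7-Cl8 bond order of 0.43.

Which partner gives electrons to the other? In the charges, the substrate has given up charge at the saddle point, and the chloromethane has taken up charge at the saddle point.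

How high is the step? For this energy, barriers count from the complex of both partners, in gas-phase electronic energy, if nothing else is said. A neural network potential named OrbMol v2 yielded energies and geometries. In the calculation the step has a barrier of 34.6 kcal/mol. The barrier comes from a single initial conformer. The potential imitates ωB97M-V in def2-TZVPD.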